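I start with what the forecaster could see. It saw the structures and the bonds that change. It saw no number of the calculation. I take the same view of the step and write it out: `[Cl:2][C:4][Cl:1].CCC(=O)[C:9]#[C:8]CC>>CCC(=O)[C:9]1=[C:8](CC)[C@@:4]1([Cl:2])[Cl:1]`. As drawn, from left to right, this step is an addition of a singlet carbene to an alkyne (a cyclopropene forms). Partner A is `[Cl:2][C:4][Cl:1]`, which bears Cl1, Cl2 and C4, and partner B is `CC[C:8]#[C:9]C(=O)CC`, which bears C8 and C9.

I read the drawing. C4 carries Cl1 and Cl2 and nothing else. C8 and C9 are joined by a triple bond. C8 carries an ethyl group. C9 carries the carbonyl carbon of the ketone, and that carbonyl carbon bears a second ethyl group. Two bonds form, C4-C8 and C4-C9. C4, C8 and C9 close a ring of three atoms in the product. C8-C9 is drawn double there. Both chlorines stay on C4 as drawn. That is all the drawing gives me.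

Now the forecaster's reasoning, as I retell it. The forecaster pictured the carbene coming sideways at the triple bond with its empty orbital aimed at the pi system. It reasoned that the two new bonds would grow unevenly. The forecaster reasoned that the ketone would polarise the alkyne. The forecaster mistook C9, next to the carbonyl, for the electron-poor end, which in this ynone is the far carbon, C8. By the same mistake, C8 was expected to be the electron-rich end. On that premise, the forecaster thought that an electrophilic carbene should seek C8. C4-C8 should therefore be the shorter forming bond at the transition state, and C4-C9 should be the longer one.

The barrier comes next in that reasoning. The forecaster reasoned that the ketone would make the alkyne a poorer nucleophile. It expected that to raise the barrier. It expected the stiffness of the triple bond to add to the cost. The forecaster reasoned that a reactive carbene and a strongly downhill addition should pull the other way. It reasoned that bringing two molecules together should add an entropic penalty. From all this it guessed one figure for the barrier and one length for each forming bond. The forecaster concluded that a strongly downhill step should have an early transition state with a reactant-like geometry.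

I turn to the calculation. Energies come next. Unless something else is named, an energy here is a free energy (low modes after Grimme, 1 M) at ωB97M-V/def2-TZVP on geometries from B3LYP-D3(BJ)/def2-SVP in the gas phase, and a barrier is counted from the separated molecules. For the step as a whole the calculation has a -54.5 kcal/mol reaction energy in free energy (low modes after Grimme, 1 M) between the separate, relaxed molecules of the two sides at ωB97M-V/def2-TZVP//B3LYP-D3(BJ)/def2-SVP in the gas phase. The path over the transition state has a barrier in free energy (low modes after Grimme, 1 M) above the separated molecules at ωB97M-V/def2-TZVP//B3LYP-D3(BJ)/def2-SVP in the gas phase that comes to 12.6 kcal/mol. The blind forecast of 16.0 kcal/mol for the barrier in free energy (low modes after Grimme, 1 M) above the separated molecules at ωB97M-V/def2-TZVP//B3LYP-D3(BJ)/def2-SVP in the gas phase was 3.4 kcal/mol too high.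

What goes into the climb? I split the transition state into its two partners. The electronic distortion energy of partner A at B3LYP-D3(BJ)/def2-SVP in the gas phase, 0.3 kcal/mol, is smaller than that of partner B, 3.5 kcal/mol. The calculation also has an electronic interaction energy of -8.8 kcal/mol between the two distorted partners at the transition state at B3LYP-D3(BJ)/def2-SVP in the gas phase. I compare the two orbital pairings. The gap from the HOMO of partner A to the LUMO of partner B at B3LYP-D3(BJ)/def2-SVP, 5.7 eV, is larger than the gap from the HOMO of partner B to the LUMO of partner A at B3LYP-D3(BJ)/def2-SVP, 3.6 eV.

Now the geometry, one bond at a time. I take C4-C8. The optimised structure has a C4-C8 distance of 2.25 Å at the transition state. The forecast of 2.25 Å for C4-C8 was exactly right, which counts as a hit. I take C4-C9. Here the structure has a C4-C9 distance of 2.61 Å. The forecast of 2.60 Å for C4-C9 was 0.01 Å too short, which counts as a hit. For the finished ring the calculation has a C4-C8 distance of 1.46 Å at the product end of the path and a C4-C9 distance of 1.46 Å.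

I check the motion at the top of the path. The structure has a single imaginary frequency of 241i cm-1. I look at that mode. Of the stretching of the two forming bonds in the imaginary mode, C4-C8 makes up 78%.

Next, how far has each bond come? The charges are IAO charges and the bond orders are of Wiberg's kind, in the IAO basis, at B3LYP-D3(BJ)/def2-SVP. For the forming bonds I read a bond order of 0.23 for C4-C8 at the transition state and a bond order of 0.19 for C4-C9. The triple bond stands at a bond order of 2.49 for C8-C9. On C4 the calculation has a bond order of 1.23 for Cl2-C4 and a bond order of 1.20 for C4-Cl1. Charge comes now. Partner A has taken up 0.11 e of charge at the transition state, and partner B has given up 0.11 e of charge at the transition state.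

I commit to the path as a whole. Along the path the bonds change in one stage. The pair has a synchronicity of 0.89 at the transition state. C4-C8 has made 21% of its change in bond order at the transition state, and C4-C9 has made 16% of its change in bond order. On average the two forming bonds stand at 18% of their change in bond order. As to the look of the transition state, the blind forecast that the transition state would be early holds: this is an early transition state.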